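`C[Si:1](C)(C)[C:4](c1cccc(C#N)c1)=[O:9]>>C[Si:1](C)(C)[O:9][C:4]c1cccc(C#N)c1`

`COC(=O)C[C:4](=[O:9])[Si:1](C)(C)C>>COC(=O)C[C:4][O:9][Si:1](C)(C)C`

The pair shown is made of two reactions of a single class: each time, from left to right as drawn, a 1,2-shift of silicon from carbon to oxygen in an acylsilane.

The single change between the two structures is the group on C4: a 3-cyanophenyl group in the 3-cyanophenyl member, a (methoxycarbonyl)methyl group in the (methoxycarbonyl)methyl member. The left-hand side of each reaction is the acylsilane, in which C4 carries a double bond to O9 and a single bond to Si1, and Si1 bears three methyl groups. The right-hand side of each is an isomer of its left-hand side in which C4 has exactly two neighbours, O9 and the varied group. Between the two sides, the new bond is Si1-O9, Si1-C4 is lost, and C4-O9 drops to a single bond. On both sides the varied group is bonded directly to C4, an atom whose bonds change. In the 3-cyanophenyl member a ring carbon makes that attachment, and the cyano group stands on the six-membered ring in the position meta to C4. In the (methoxycarbonyl)methyl member a methylene carbon makes that attachment, and this carbon carries the methyl ester group.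

Reaction energies are ranked with their signs, the more negative being the lower, and not ranked at 1.0 kcal/mol or less apart; reactants and products keep the structures optimised at B3LYP-D3(BJ)/def2-SVP, where their harmonic frequencies are computed as well; the four reaction energies are computed at B3LYP-D3(BJ)/def2-SVP for the gas phase; either member's reaction energy is a difference between the reactant and the product, each at its lowest located minimum: right-hand side less left-hand side; free energy is meant at 298.15 K, with each molecule as an ideal gas at 1 atm.

In electronic energy, 28.0 kcal/mol is computed as the reaction energy of the 3-cyanophenyl member, 31.2 kcal/mol as that of the (methoxycarbonyl)methyl member; the two differ by 3.2 kcal/mol, with the 3-cyanophenyl member the lower.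

The reaction energies in free energy are 26.9 kcal/mol (the 3-cyanophenyl member) and 29.4 kcal/mol (the (methoxycarbonyl)methyl member); the two differ by 2.5 kcal/mol, with the 3-cyanophenyl member the lower.

Subtracting the 3-cyanophenyl member's reaction energy from the (methoxycarbonyl)methyl member's gives the energy of a formal exchange: the (methoxycarbonyl)methyl member's reaction forwards, the 3-cyanophenyl member's backwards.

The shifts from electronic energy to free energy are -1.1 kcal/mol (the 3-cyanophenyl member) and -1.8 kcal/mol (the (methoxycarbonyl)methyl member); the difference was +3.2 kcal/mol and becomes +2.5 kcal/mol: a change of 0.7 kcal/mol.

Within the class (98 counted pairs from 80 reactions), signs aside, the median is 0.8 kcal/mol for a reaction energy's shift and 0.4 kcal/mol for a difference's change, and 0.6 kcal/mol bounds the change in eight pairs out of ten; a lower member can be named in electronic energy in 47 pairs: in free energy the same member is lower in 41, the other in none, and the call is too close in 6; this pair is one of the pairs counted for the class.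

If a further pair from the class is to be judged, carry the difference in electronic energy over unchanged; eight times out of ten the difference in free energy lies within 0.6 kcal/mol of that; the lower member stays the lower in 41 of 47 pairs that can be ranked; a difference changes by 0.4 kcal/mol in the median, a reaction energy on its own shifts by 0.8 kcal/mol: at least twice as much; whether the harmonic treatment is right in itself, these counts do not say.

Carried over unchanged, this pair's difference would be off by 0.7 kcal/mol, outside the 0.6 kcal/mol allowed; in electronic energy as in free energy, the lower reaction energy belongs to the 3-cyanophenyl member.

How often such an estimate holds was counted on some computed cases of the class; for further cases it may hold less often.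

The electronic reaction energies are better taken from ωB97M-V/def2-TZVP, which on the same geometries gives +21.7 kcal/mol for the 3-cyanophenyl member and +24.0 kcal/mol for the (methoxycarbonyl)methyl member.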